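The bonds to make in `CC(=O)/[CH:7]=[N+:9](/C)[O-:1].C[C:6](C)=[N:5]C(F)(F)F>>CC(=O)[C@H:7]1[N:9](C)[O:1][C:6](C)(C)[N:5]1C(F)(F)F` are C7-N5 and O1-C6. Two bonds form. C7-N9 drops to a single bond. N5-C6 drops to a single bond. Nothing drawn breaks outright.

I read the partners next. C7 carries the acetyl group and a hydrogen. N9 carries a methyl group and O1. C6 carries two methyl groups, and N5 carries the trifluoromethyl group. O1 goes to C6 and N5 goes to C7, so the product closes a ring of five atoms: C7, N9, O1, C6, N5.

As drawn, from left to right, this step is a 1,3-dipolar cycloaddition of a nitrone to an imine.

I commit to one set of structures: the saddle point and the minima on both sides, optimised at B3LYP-D3(BJ)/def2-SVP. The saddle point is exo, with the acetyl carbonyl group s-cis to the C7-N9 bond, and its reacting atoms form a ring of five atoms. Every other level I use is a single point on those structures.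

Two questions are open. How high is the barrier? How far does that number differ from level to level?

Unless something else is named, barriers are counted from the separated molecules and given in electronic energy, in the gas phase, at B3LYP-D3(BJ)/def2-SVP.

I start at the geometry's own level. The calculation gives a barrier that comes to 12.9 kcal/mol above the separated molecules, in electronic energy at B3LYP-D3(BJ)/def2-SVP in the gas phase. For the whole step I write down a reaction energy of -22.2 kcal/mol between the separate, relaxed molecules of the two sides, in electronic energy at B3LYP-D3(BJ)/def2-SVP in the gas phase.

Now I hold the basis set and change the functional. I take a barrier that comes to 23.0 kcal/mol above the separated molecules, in electronic energy at B3LYP/def2-SVP//B3LYP-D3(BJ)/def2-SVP in the gas phase. Beside it I note a reaction energy of -12.8 kcal/mol between the separate, relaxed molecules of the two sides, in electronic energy at B3LYP/def2-SVP//B3LYP-D3(BJ)/def2-SVP in the gas phase. In electronic energy in the gas phase, the change from B3LYP-D3(BJ)/def2-SVP to B3LYP/def2-SVP//B3LYP-D3(BJ)/def2-SVP raises the barrier, counted from the separated molecules, by 10.1 kcal/mol.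

One more functional on that basis set. Here I have a barrier that comes to 12.2 kcal/mol above the separated molecules, in electronic energy at PBE0-D3(BJ)/def2-SVP//B3LYP-D3(BJ)/def2-SVP in the gas phase. The step carries a reaction energy of -28.6 kcal/mol between the separate, relaxed molecules of the two sides, in electronic energy at PBE0-D3(BJ)/def2-SVP//B3LYP-D3(BJ)/def2-SVP in the gas phase. In electronic energy in the gas phase, the change from B3LYP-D3(BJ)/def2-SVP to PBE0-D3(BJ)/def2-SVP//B3LYP-D3(BJ)/def2-SVP moves the barrier, counted from the separated molecules, by 0.7 kcal/mol: the two values count as about the same.

Next I hold the functional and change the basis set. I write down a barrier that comes to 13.6 kcal/mol above the separated molecules, in electronic energy at B3LYP-D3(BJ)/6-31G(d)//B3LYP-D3(BJ)/def2-SVP in the gas phase. With it goes a reaction energy of -21.4 kcal/mol between the separate, relaxed molecules of the two sides, in electronic energy at B3LYP-D3(BJ)/6-31G(d)//B3LYP-D3(BJ)/def2-SVP in the gas phase. In electronic energy in the gas phase, the change from B3LYP-D3(BJ)/def2-SVP to B3LYP-D3(BJ)/6-31G(d)//B3LYP-D3(BJ)/def2-SVP moves the barrier, counted from the separated molecules, by 0.7 kcal/mol: the two values count as about the same.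

One basis set remains. I record a barrier that comes to 21.0 kcal/mol above the separated molecules, in electronic energy at B3LYP-D3(BJ)/def2-TZVP//B3LYP-D3(BJ)/def2-SVP in the gas phase. The step now carries a reaction energy of -12.2 kcal/mol between the separate, relaxed molecules of the two sides, in electronic energy at B3LYP-D3(BJ)/def2-TZVP//B3LYP-D3(BJ)/def2-SVP in the gas phase. In electronic energy in the gas phase, the change from B3LYP-D3(BJ)/def2-SVP to B3LYP-D3(BJ)/def2-TZVP//B3LYP-D3(BJ)/def2-SVP raises the barrier, counted from the separated molecules, by 8.1 kcal/mol. Outside that comparison, ωB97M-V/def2-TZVP, which benchmarks usually find more accurate, gives this step a barrier of 17.1 kcal/mol on the same geometries. For steps much like this one ωB97M-V/def2-TZVP puts the reaction energy about 13 kcal/mol lower than B3LYP-D3(BJ)/def2-TZVP does, which would make it about -25 kcal/mol for this step.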